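Problem as set: take `N[O:2][CH3:1].N[CH:6]=[CH2:9]>>N[O:2][CH2:9][C@@H:6](N)[CH3:1]`, where `CON` and `C=CN` combine to the single product `C[C@H](N)CON`. How high is the barrier, and what is the reaction energy? Convention for the answer: what follows is electronic energy at B3LYP-D3/TZVP in the gas phase wherever nothing else is named, with each barrier counted from the separate reactants, each as the data set optimised it on its own. The energies are the RGD1 data set's own, at B3LYP-D3/TZVP; the set assigned the saddle point to this reaction with a trained classifier and reports no path followed from it at a DFT level; bond orders and charges are ours, at B3LYP-D3(BJ)/def2-SVP on the data set's geometries.

Solution, beginning with the drawn structures. In the reactants C1 is the methyl carbon on O2, and O2 also carries an amino group. The other reactant has a double bond between C6 and C9, with the amino group on C6 and a methylene group at C9. In the product C1 is a methyl group on C6, and O2 is bonded to C9. So C1-O2 breaks, C1-C6 forms and O2-C9 forms, while C6-C9 drops to a single bond. The four reacting atoms C1, O2, C9 and C6 make a ring of four at the saddle point. The carbon-oxygen single bond has been added across the alkene, and that is the whole change.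

What would one say about the barrier from the structures alone? The forecaster reasoned that a methyl carbon bonded partly to two partners in a narrow four-membered arrangement should be costly. It reasoned that the amino group on the alkene should make C9 the nucleophilic carbon, while C9 would have to bond to an oxygen that the forecaster judged a poor electrophile. The forecaster thought that the methyl carbon, as the electrophilic part, would have to bond to the less nucleophilic carbon C6. The forecaster concluded that the polarities should be mismatched, so that charge transfer would give hardly any help. It expected energy to be released overall, but expected this to do next to nothing for the barrier. The barrier was therefore expected to be very high.

For this case the calculation gives a barrier in electronic energy at B3LYP-D3/TZVP in the gas phase (above the separate reactants, each as the data set optimised it on its own) that comes to 71.7 kcal/mol. On the barrier height: the blind forecast of 58.0 kcal/mol for the barrier in electronic energy at B3LYP-D3/TZVP in the gas phase (above the separate reactants, each as the data set optimised it on its own) came out 13.7 kcal/mol too low. For the balance between the two sides the calculation gives a reaction energy of -20.7 kcal/mol in electronic energy at B3LYP-D3/TZVP in the gas phase (between the molecules of the two sides, each as the data set optimised it on its own). For the way back it gives a reverse barrier in electronic energy at B3LYP-D3/TZVP in the gas phase (above the product as the data set optimised it on its own) that comes to 92.5 kcal/mol.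

Next question: where does the methyl carbon sit at the saddle point? The forecaster pictured the methyl group roughly in the middle between its two partners. It expected the forming contact to C6 to be long, and it expected the breaking bond to O2 to be the shorter of the two since carbon-oxygen bonds should be shorter than carbon-carbon bonds.

The calculated geometry has 2.43 Å for C1-C6 and 1.84 Å for O2-C9 and 2.14 Å for C1-O2 at the transition state. On the forming carbon-carbon contact: the forecast of 2.20 Å for C1-C6 came out 0.23 Å too short. On the breaking carbon-oxygen bond: the forecast of 1.98 Å for C1-O2 came out 0.16 Å too short.

Last question: how far has each bond changed, and what kind of transition state is this? A note on terms: by bond order is meant the Wiberg bond order in the IAO basis, by charge the IAO charge, at B3LYP-D3(BJ)/def2-SVP on the data set's geometries. The calculation gives C1-C6 with a bond order of 0.40 at the transition state, O2-C9 with a bond order of 0.49 and C1-O2 with a bond order of 0.39. The alkene bond appears as C6-C9 with a bond order of 1.40. In shares of change: C1-C6 has made 40% of its change in bond order, O2-C9 has made 51% of its change in bond order, and C1-O2 has made 60% of its change in bond order. On the two bonds at the methyl carbon: C1-O2 is further along than C1-C6 at the transition state. Averaged, the three forming and breaking bonds have made 50% of their change in bond order on average at the transition state, and this is a central transition state. The calculation also gives a synchronicity of 0.89 at the transition state.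

In short: a barrier of 71.7 kcal/mol in electronic energy at B3LYP-D3/TZVP in the gas phase (above the separate reactants, each as the data set optimised it on its own); a reaction energy of -20.7 kcal/mol in electronic energy at B3LYP-D3/TZVP in the gas phase (between the molecules of the two sides, each as the data set optimised it on its own).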